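The bonds to be made in `C[C:6](C)=[S+:8][O-:3].CC(=O)O[C:5]1=[CH:7]CCC1>>CC(=O)O[C@@:5]12CCC[C@@H:7]1[O:3][S:8][C:6]2(C)C` are C6-C5 and O3-C7. On the same drawing C6-S8 drops to a single bond, and C5-C7 drops to a single bond. The step drawn here, read from left to right, is a 1,3-dipolar cycloaddition of a sulfine (a thiocarbonyl oxide) to an alkene. The group on the reacting carbon of the ring sits under the dipole's middle atom, and the ring that holds the reacting double bond points away from that atom. The sulfine `C[C:6](C)=[S+:8][O-:3]` has a carbon, C6, that carries two methyl groups and is doubly bonded to S8; S8 bears a formal positive charge, and O3, the oxygen on S8, a formal negative one. The alkene `CC(=O)O[C:5]1=[CH:7]CCC1` is a cyclopentene with its double bond between C5 and C7. C5 carries an acetoxy group, attached through the ester oxygen, and C7 carries one hydrogen. The product `CC(=O)O[C@@:5]12CCC[C@@H:7]1[O:3][S:8][C:6]2(C)C` is neutral at every atom, and S8 in it is a sulfur with two single bonds, one to C6 and one to O3. O3 now links S8 to C7, and C6 stands directly on the acetoxy-bearing C5. The product has two five-membered rings that share C5-C7: the carbocycle from the alkene and a new ring holding sulfur and oxygen side by side. Both C5 and C7 are drawn with a defined configuration in the product. One set of geometries, optimised at B3LYP-D3(BJ)/def2-SVP, serves both levels; a reaction energy is the difference between the separate, relaxed molecules of the two sides; electronic energies in the gas phase are used throughout. The reaction energy of this step is -39.5 kcal/mol at B3LYP-D3(BJ)/def2-SVP, -33.0 kcal/mol at ωB97M-V/def2-TZVP; the shift is +6.5 kcal/mol. Within the class, over 512 counted steps, the shift has a median of +8.1 kcal/mol, eight of ten from +6.5 kcal/mol to +9.6 kcal/mol; not among those counted, this step lies at the lower end of that span. On a further step of the class, add 8.1 kcal/mol to its reaction energy at B3LYP-D3(BJ)/def2-SVP to estimate the one at ωB97M-V/def2-TZVP, give or take 1.6 kcal/mol, that span's farthest reach from its median; such a margin covers the move from one level to the other and says nothing of the error left at the second. This step by the rule: -39.5 kcal/mol plus 8.1 kcal/mol comes to -31.4 kcal/mol; the calculation at ωB97M-V/def2-TZVP has -33.0 kcal/mol, 1.6 kcal/mol away, inside the margin.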